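Take the bond that forms and the bond that breaks first, in this step: `[Pd+:2]([c:6]1c(CO)n(n[n+]1[O-])-c1ccccc1)(<-[P:1](c1c(-c2ccccc2)cccc1)(C(C)(C)C)C(C)(C)C)<-[OH:4][B-:5]1([c:3]2ccc(F)cc2)OCCO1>>[Pd:2](<-[OH:4][B:5]1OCCO1)(<-[P:1](C(C)(C)C)(C(C)(C)C)c1ccccc1-c1ccccc1)([c:3]1ccc(F)cc1)[c:6]1c(n(n[n+]1[O-])-c1ccccc1)CO`. C3 leaves B5 for Pd2. In kind, the step is a transmetalation from boron to palladium. All the numbers in this note come from one calculated path. Both geometries and energies were computed with OrbMol v2 (a neural network potential). At the start Pd2 carries a positive charge and holds P1, the hydroxyl oxygen O4, and C6 of a five-membered ring of three nitrogens and two carbons. That ring has an oxide oxygen on the nitrogen beside C6, a hydroxymethyl group on its other carbon, and a phenyl group on the nitrogen next to that carbon. The phosphine is biphenylyl di-tert-butylphosphine, bound through P1. B5 carries a negative charge and holds O4, the fluorophenyl carbon C3, and the two oxygens of a five-membered ring closed by two methylene groups. At the start C3 is bound to B5 and already reaches the fourth site on Pd2.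

Before seeing any number, the forecaster read the start as a cationic palladium centre held against an anionic boronate through the bridging hydroxyl, with much of the organising already done. The forecaster therefore pictured an early-to-middle saddle point and a modest barrier, as C3 only had to slide from boron to the metal. An electron-poor metal and an electron-rich boron seemed to favour the transfer, while the fluorine seemed to matter little. The cost, in the forecaster's view, lay in the phosphine opposing the incoming aryl from the far side of the metal and in the crowding from the tert-butyl groups and the biphenyl arm. At the saddle point, C3 was pictured bridging the two centres, its contact with palladium still longer than in the final form. For the end, the forecaster set the lost charge separation, the strong metal-aryl bond and the relaxed boron ester against the lost anionic oxygen-boron character and the two neighbouring aryls, and settled on moderate exothermicity.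

Energies are gas-phase electronic energy, counted from the starting form. The computation finds a climb of 10.5 kcal/mol to the saddle point. The path began from one initial conformer. On the barrier the forecaster offered 9.0 kcal/mol, which is 1.5 kcal/mol too low. Counted from the start, the final form is 3.6 kcal/mol lower. That leaves a barrier of 14.1 kcal/mol for the way back. The guess of -12.0 kcal/mol for the end minus the start turned out 8.4 kcal/mol too low.

Now for the moving carbon. Pd2-C3 is 2.35 Å at the outset, 2.13 Å at the top and 2.02 Å at the finish. The forecast of 2.28 Å for the forming bond at the transition state lay 0.15 Å too long. At the outset C3-B5 is 1.64 Å, at the top 1.99 Å. The guess for the breaking bond at the saddle point, 1.87 Å, lay 0.12 Å too short.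

Next, the atoms around the metal. At the top the four atoms on Pd2 pair off, C3 across from P1 and O4 across from C6. At the top the angle P1-Pd2-C3 is 178°, at the finish 176°. The angle C6-Pd2-C3 reads 85° at the top, against 101° at the outset and 80° at the finish. Pd2-O4 is 2.09 Å at the outset and 2.14 Å at the top.

In the end drawing, O4 still links Pd2 and B5, and B5 holds three oxygens. B5-O4 moves from 1.57 Å through 1.46 Å at the top to 1.39 Å. At the top the total of the angles between the oxygens at B5 comes to 341°; it is 324° at the outset and 360° at the finish. The potential imitates ωB97M-V in def2-TZVPD. All of this covers the single step drawn at the top of this note. Only this step of the cycle was computed.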